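Two bonds have to be made in `O=C1CC[N+:6](=[CH2:9])[N-:7]1.C[C:5]#[C:8]C(F)(F)F>>C[C:5]1=[C:8](C(F)(F)F)[N:7]2C(=O)CC[N:6]2[CH2:9]1`: C9-C5 and N7-C8. Neither of the remaining changes removes a bond entirely: C9-N6 drops to a single bond, and C5-C8 drops to a double bond. C9 is the methylene end attached to N6, which carries the positive charge, and N7 carries the negative charge. On the alkyne, C5 bears the methyl group and C8 bears the trifluoromethyl group. The drawn product holds two five-membered rings that share a nitrogen-nitrogen bond.

As drawn, from left to right, this step is a 1,3-dipolar cycloaddition of an azomethine imine to an alkyne.

How high is the saddle point between these two ends? Which kind of energy is being quoted, and from what zero? What follows is electronic energy at ωB97M-V/def2-TZVP on geometries from B3LYP-D3(BJ)/def2-SVP in the gas phase, with each barrier counted from the separated molecules, wherever nothing else is named. For this step the calculation finds a barrier of 11.1 kcal/mol at ωB97M-V/def2-TZVP//B3LYP-D3(BJ)/def2-SVP in the gas phase, in electronic energy, above the separated molecules. Every other figure below belongs to the same saddle point.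

What becomes of that number once the vibrations of the nuclei enter the count? Zero-point energy is the vibrational energy that a molecule keeps even in its lowest quantum state. With that term the step carries a barrier of 12.2 kcal/mol at ωB97M-V/def2-TZVP//B3LYP-D3(BJ)/def2-SVP in the gas phase, in electronic energy with zero-point energy, above the separated molecules. Going from electronic energy to electronic energy with zero-point energy at B3LYP-D3(BJ)/def2-SVP in the gas phase raises the barrier, counted from the separated molecules, by 1.1 kcal/mol.

Where does enthalpy place the same saddle point? Next comes a barrier of 11.8 kcal/mol at ωB97M-V/def2-TZVP//B3LYP-D3(BJ)/def2-SVP in the gas phase, in enthalpy, above the separated molecules. Going from electronic energy to enthalpy at B3LYP-D3(BJ)/def2-SVP in the gas phase moves the barrier, counted from the separated molecules, by 0.7 kcal/mol: the two values count as about the same.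

And where does free energy place it? The next entry is a barrier of 25.3 kcal/mol at ωB97M-V/def2-TZVP//B3LYP-D3(BJ)/def2-SVP in the gas phase, in free energy (harmonic, 1 atm), above the separated molecules. Going from electronic energy to free energy (harmonic, 1 atm) at B3LYP-D3(BJ)/def2-SVP in the gas phase raises the barrier, counted from the separated molecules, by 14.2 kcal/mol.

How much turns on the treatment of the low modes? A second treatment of those modes yields a barrier of 25.6 kcal/mol at ωB97M-V/def2-TZVP//B3LYP-D3(BJ)/def2-SVP in the gas phase, in free energy (low modes after Grimme, 1 atm), above the separated molecules.

What does the standard state contribute? A change of standard state yields a barrier of 23.4 kcal/mol at ωB97M-V/def2-TZVP//B3LYP-D3(BJ)/def2-SVP in the gas phase, in free energy (harmonic, 1 M), above the separated molecules. With the low modes treated as in the previous paragraph, the calculation arrives at a barrier of 23.7 kcal/mol at ωB97M-V/def2-TZVP//B3LYP-D3(BJ)/def2-SVP in the gas phase, in free energy (low modes after Grimme, 1 M), above the separated molecules.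

From where is all of this counted? Up to this point the zero has been the separated molecules. The two partners also form a complex, a minimum at the reactant end of the path, and that minimum serves as a starting point of its own. From there the step has a barrier of 21.1 kcal/mol at ωB97M-V/def2-TZVP//B3LYP-D3(BJ)/def2-SVP in the gas phase, in electronic energy, above the complex of the two partners. The same starting point yields a barrier of 23.4 kcal/mol at ωB97M-V/def2-TZVP//B3LYP-D3(BJ)/def2-SVP in the gas phase, in free energy (harmonic, 1 M), above the complex of the two partners.

How far apart do the two zeros lie? Counted from the complex of the two partners the barrier in electronic energy at B3LYP-D3(BJ)/def2-SVP in the gas phase is 13.0 kcal/mol higher than counted from the separated molecules. One caution: in a basis of this size each partner borrows the other's basis functions once the two are close, which lowers the complex and the transition state by a few kcal/mol against the separated molecules (basis-set superposition).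

Where does the step lead? The path ends in the product with its two new bonds. The step shows a reaction energy of -46.5 kcal/mol at ωB97M-V/def2-TZVP//B3LYP-D3(BJ)/def2-SVP in the gas phase, in electronic energy, between the minima at the two ends of the path. The path shows a reaction energy of -45.7 kcal/mol at B3LYP-D3(BJ)/def2-SVP in the gas phase, in electronic energy, between the minima at the two ends of the path.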